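Bonds to make and break in `O=[N+]([O-])c1ccc([C:9]([CH:8]=[CH2:1])=[N+:3]=[N-:4])cc1>>O=[N+]([O-])c1ccc([C:9]2=[CH:8][CH2:1][N:4]=[N:3]2)cc1`: C1-N4 has to form, and no link between two atoms is lost outright. The step drawn here, read from left to right, is a 1,5-electrocyclisation of a vinyldiazo compound to a 3H-pyrazole. The reactant carries an open chain of five atoms, C1, C8, C9, N3 and N4, with C1 and N4 as its two ends. C1 is the terminal methylene of the vinyl group, double-bonded to C8, which bears one hydrogen. C9 is the diazo carbon: it holds C8, the inner diazo nitrogen N3 and a phenyl ring with a nitro group para to C9. N3 carries the formal plus charge of the diazo group and the terminal nitrogen N4 its formal minus charge. The chain closes end to end: C1-N4 forms, C1-C8 and C9-N3 drop to single bonds, and C8-C9 rises to a double bond. New in the product is a five-membered ring, in which C1 is a ring methylene between C8 and N4 and neither ring nitrogen bears a formal charge. Barriers from the reactant at its lowest located minimum, in electronic energy, in the gas phase, on geometries optimised at B3LYP-D3(BJ)/def2-SVP. This step's barrier reads 24.2 kcal/mol at B3LYP-D3(BJ)/def2-SVP and 24.4 kcal/mol at B3LYP-D3(BJ)/def2-TZVP, a move by +0.2 kcal/mol. For that change the class's median is +0.1 kcal/mol over 65 steps computed alike; eight of ten lie between -0.6 kcal/mol and +0.3 kcal/mol; this step lies inside that span. A small median move, +0.1 kcal/mol: the allowance is what to mind; the barrier at B3LYP-D3(BJ)/def2-TZVP of a next step computed alike is estimated by its barrier at B3LYP-D3(BJ)/def2-SVP with the class's median added, give or take 0.7 kcal/mol: eight of ten or more of the counted steps lay inside. With nothing added this step's barriers at B3LYP-D3(BJ)/def2-SVP and at B3LYP-D3(BJ)/def2-TZVP lie 0.2 kcal/mol apart; adding the median gives 24.3 kcal/mol and leaves 0.1 kcal/mol: within the allowance. This step belongs to the 65 steps counted.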